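`[RhH2+:4]<-1<-2(<-[OH]C)(<-[CH:1](=[CH2:6]1)CC1C(=O)[C@H]3C(C)(C)[C@H](O)C[C@@](O)(C=1)C3=O)<-[P:2](C)(C)c1c([P:5]2(C)C)cccc1`

The bridged diketone cage, with its hydroxy groups, its pair of methyl groups on one ring carbon and its ring alkene, keeps every bond across this step. The methylene link from that cage to C1 and the second hydride on Rh4 stay in place as well. The step runs as follows: `[RhH2+:4]<-1<-2(<-[OH]C)(<-[CH:1](=[CH2:6]1)CC1C(=O)[C@H]3C(C)(C)[C@H](O)C[C@@](O)(C=1)C3=O)<-[P:2](C)(C)c1c([P:5]2(C)C)cccc1>>[RhH+:4]<-1([C@@H:1]([CH3:6])CC2=C[C@]3(C(=O)[C@@H](C2=O)C(C)([C@@H](C3)O)C)O)(<-[P:5](C)(C)c2ccccc2[P:2]1(C)C)<-[OH]C`

An arrow in the drawing shows a ligand atom that lends electrons to the metal, and neighbouring carbons with arrows are held side-on as one unit. A neural network potential named OrbMol v2 supplied both geometries and energies. At the start Rh4 bears bis(dimethylphosphino)benzene and methanol. C1 and C6 form the side-on alkene at the end of the chain, and H4 sits on the metal beside it. The step is a hydride shift from a cationic rhodium dihydride to the end carbon of a bound alkene. The whole is a singly charged cation, treated without a counterion. The end drawing gives Rh4-C1 as a single bond, with C6 as a methyl group on C1. C6-H4 forms, and Rh4-H4 and Rh4-C6 pass into an agostic contact.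

The drawing leaves several matters open. How does the alkene face the moving hydrogen? At the start the alkene is already lined up with the bond from Rh4 to H4. Does the metal let go of that hydrogen once it reaches C6? At the end H4 and C6 are held by Rh4 in an agostic contact, which the drawing does not show. How many ligand arrangements entered the calculation? One arrangement of the ligands was computed.

The distances trace the shift. Rh4-H4 measures 1.63 Å in the transition state, against 1.58 Å before the step and 1.85 Å after the step. Rh4-C6 moves from 2.27 Å through 2.24 Å at the saddle point to 2.32 Å. After the step C6-H4 comes to 1.19 Å. The saddle-point length of C6-H4 is left out, as the method fixes it less well. The angle Rh4-H4-C6 is 69° before the step, about 90° at the transition state and 97° after the step. C1-C6 comes to 1.42 Å at the saddle, against 1.37 Å before the step and 1.50 Å after the step. At the saddle point Rh4-C1 is 2.14 Å, after the step 2.06 Å. What do the phosphorus atoms do meanwhile? At the transition state Rh4-P5 is 2.32 Å; it is 2.37 Å before the step and 2.23 Å after the step. At the saddle point Rh4-P2 measures 2.30 Å; it is 2.25 Å before the step and 2.35 Å after the step.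

OrbMol v2 imitates ωB97M-V/def2-TZVPD; a small network taught at this level on similar steps corrected its electronic energies. Electronic energies contain no zero-point energy, and a hydrogen moves in this step. The scale is gas-phase electronic energy, from the starting minimum. The profile opens with a climb of 5.5 kcal/mol to the saddle point. One starting conformer lies behind the barrier. End minus start comes to 0.9 kcal/mol, and the two count as level. The other steps of the cycle were left out.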